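The amine `CC[CH2:8][NH2:9]` carries an ethyl group on C8, and C8 is bonded to the amino nitrogen N9. C8 bears the hydrogen H8, N9 bears the hydrogen H9. The second molecule, `N=[C:7]=[NH:4]`, has a central carbon C7 held by two double bonds between two nitrogen atoms, one of them N4. In the products `[H]/[N:9]=[CH:8]/CC` and `[H]/N=[CH:7]/[NH2:4]` both hydrogens have changed molecule. C8-H8 breaks and C7-H8 forms, N9-H9 breaks and N4-H9 forms. C8-N9 rises to a double bond, and N4-C7 drops to a single bond. The atoms C8, H8, C7, N4, H9 and N9 make up a ring of six atoms at the transition state.

From the structures one would expect both hydrogens to pass within this ring in a single coupled motion. The forecaster reasoned that H8 would travel from carbon to carbon like a hydride and that H9 would travel from nitrogen to nitrogen like a proton. It reasoned that the hydride-like transfer should be the costly part, since a strong bond at a saturated carbon would have to stretch while the new bond at C7 would still be weak. The forecaster thought the proton transfer would be cheaper, since the bond at N9 should be polar and N4 should be basic. It reasoned further that partial loss of H9 would push electron density from N9 toward C8 and would loosen C8-H8. N9-H9 was therefore expected to change before C8-H8, and the two motions were expected to stay within one stage. The forecaster judged that the heavy-atom changes would be balanced, so that the transition state should sit in the middle of the path. The ethyl group was expected to give no special activation, and the barrier was guessed on that footing.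

Two conventions are needed for the walk along the path: the level is B3LYP-D3(BJ)/def2-SVP in the gas phase and the energies are given in electronic energy, unless something else is named; a barrier is counted from the complex of the two partners; bond orders are Wiberg bond orders in the IAO basis. The place to look at the reactant end is the pair of contacts across the ring, from H8 to C7 and from H9 to N4, beside the two bonds that still hold these hydrogens. The calculation gives the following there: 3% into the stretch of the path in which the bonds change, the electronic energy at B3LYP-D3(BJ)/def2-SVP in the gas phase stands at 15.4 kcal/mol above the complex of the two partners; C7-H8 is 1.87 Å long (bond order 0.06), N4-H9 is 1.87 Å long (0.06), C8-H8 is 1.13 Å long (0.88), N9-H9 is 1.02 Å long (0.86).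

Next, the position of each hydrogen between its two heavy atoms at the top of the profile deserves attention. According to the calculation, the transition state lies at 57% of the stretch of the path in which the bonds change. At that place, 57% into the stretch of the path in which the bonds change, the electronic energy at B3LYP-D3(BJ)/def2-SVP in the gas phase stands at 37.0 kcal/mol above the complex of the two partners; C7-H8 is 1.27 Å long (bond order 0.58), N4-H9 is 1.52 Å long (0.27), C8-H8 is 1.49 Å long (0.34), N9-H9 is 1.13 Å long (0.64). On where the top lies: the blind forecast that the transition state would be central holds: judged by how far the bond changes have come, the transition state is central.

Do the carbon-bound and the nitrogen-bound hydrogen move at the same pace? The calculation finds that along the path N4-H9 lags behind C7-H8, and along the path C7-H8 changes before N9-H9. For the two breaking bonds the matter stands like this: the blind forecast that N9-H9 would change before C8-H8 along the path is one that the numbers lean against: at the transition state they put C8-H8 ahead, though not by enough on every measure for a firm call. On the form of the path, the forecast that the path would run in one stage holds: along the path the bonds change in one stage.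

What remains is the height of the climb. The calculation gives a 37.0 kcal/mol barrier in electronic energy above the complex of the two partners at B3LYP-D3(BJ)/def2-SVP in the gas phase. A second treatment on the same geometries gives a 46.4 kcal/mol barrier in electronic energy above the complex of the two partners at ωB97M-V/def2-TZVP//B3LYP-D3(BJ)/def2-SVP in the gas phase. As to the estimate, the blind forecast of 29.0 kcal/mol for the barrier in electronic energy above the complex of the two partners at B3LYP-D3(BJ)/def2-SVP in the gas phase came out 8.0 kcal/mol too low.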